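Start with what the drawing shows, and trust nothing else yet: `C1CC1[N+:6](=[CH2:1])[O-:7].C[C:8]#[C:9]c1ccc(F)cc1>>C[C:8]1=[C:9](c2ccc(F)cc2)[O:7][N:6](C2CC2)[CH2:1]1`. C1 is a bare methylene end, double-bonded to N6. N6 carries the cyclopropyl group and O7. Across the triple bond, C8 bears a methyl group and C9 a fluorophenyl group. C1-C8 forms and O7-C9 forms. The product is drawn with a ring of five atoms.

The step drawn here, read from left to right, is a 1,3-dipolar cycloaddition of a nitrone to an alkyne.

What could one claim from the structures alone? One would expect an internal alkyne to react less readily than a terminal one. The forecaster reasoned, mistakenly, that the aryl group would have to turn out of conjugation as C9 pyramidalizes; in fact C9 goes from linear to trigonal planar, and the aryl group can stay conjugated with the C8-C9 bond. The cyclopropyl group was thought to stay out of the way. On the energy of the whole step, the forecaster reasoned that two new single bonds at the cost of two pi bonds should pay off. It expected the change from triple bond to ring double bond to add to that gain. Lost conjugation in the nitrone and, on the mistaken premise about C9, at the aryl group should give part of it back.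

Before any figure, one thing has to be pinned down, and that is the setting, unless another is named: electronic energy, ωB97M-V/def2-TZVP//B3LYP-D3(BJ)/def2-SVP, the gas phase, with a barrier measured from the separated molecules.

How high, then, is the saddle point? The calculation arrives at a barrier that comes to 15.2 kcal/mol in electronic energy above the separated molecules at ωB97M-V/def2-TZVP//B3LYP-D3(BJ)/def2-SVP in the gas phase. The blind forecast of 15.0 kcal/mol for the barrier in electronic energy above the separated molecules at ωB97M-V/def2-TZVP//B3LYP-D3(BJ)/def2-SVP in the gas phase proved 0.2 kcal/mol too low, which counts as a hit.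

But is a bare electronic energy the right quantity to quote? Zero-point energy is the vibrational energy that a molecule keeps even at absolute zero. With that term included, the step has a barrier that comes to 16.3 kcal/mol in electronic energy with zero-point energy above the separated molecules at ωB97M-V/def2-TZVP//B3LYP-D3(BJ)/def2-SVP in the gas phase. Enthalpy brings a barrier that comes to 15.8 kcal/mol in enthalpy above the separated molecules at ωB97M-V/def2-TZVP//B3LYP-D3(BJ)/def2-SVP in the gas phase. Free energy comes next, with a barrier that comes to 29.9 kcal/mol in free energy (harmonic, 1 atm) above the separated molecules at ωB97M-V/def2-TZVP//B3LYP-D3(BJ)/def2-SVP in the gas phase. Treating the low modes differently yields a barrier that comes to 30.3 kcal/mol in free energy (low modes after Grimme, 1 atm) above the separated molecules at ωB97M-V/def2-TZVP//B3LYP-D3(BJ)/def2-SVP in the gas phase. The standard state remains, and there the calculation reaches a barrier that comes to 28.0 kcal/mol in free energy (harmonic, 1 M) above the separated molecules at ωB97M-V/def2-TZVP//B3LYP-D3(BJ)/def2-SVP in the gas phase. Both choices at once give a barrier that comes to 28.4 kcal/mol in free energy (low modes after Grimme, 1 M) above the separated molecules at ωB97M-V/def2-TZVP//B3LYP-D3(BJ)/def2-SVP in the gas phase.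

How far does the figure move when only the level changes? On the geometries optimised at B3LYP-D3(BJ)/def2-SVP, the saddle point's and those of the minima on both sides, the barrier in electronic energy above the separated molecules in the gas phase comes to 9.9 kcal/mol at B3LYP-D3(BJ)/def2-SVP, 15.3 kcal/mol at ωB97X-D/6-311+G(d,p), 12.7 kcal/mol at ωB97X-D/def2-SVP, 17.0 kcal/mol at ωB97X-D/def2-TZVP and 15.2 kcal/mol at ωB97M-V/def2-TZVP. Taking the geometry's own level as the reference, from B3LYP-D3(BJ)/def2-SVP to ωB97X-D/def2-SVP//B3LYP-D3(BJ)/def2-SVP the barrier, counted from the separated molecules, rises by 2.8 kcal/mol; both barriers are in electronic energy in the gas phase. From B3LYP-D3(BJ)/def2-SVP to ωB97X-D/6-311+G(d,p)//B3LYP-D3(BJ)/def2-SVP the barrier, counted from the separated molecules, rises by 5.4 kcal/mol; both barriers are in electronic energy in the gas phase. From B3LYP-D3(BJ)/def2-SVP to ωB97X-D/def2-TZVP//B3LYP-D3(BJ)/def2-SVP the barrier, counted from the separated molecules, rises by 7.1 kcal/mol; both barriers are in electronic energy in the gas phase.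

Where does the step lead? The path has a -40.2 kcal/mol reaction energy in electronic energy between the minima at the two ends of the path at ωB97M-V/def2-TZVP//B3LYP-D3(BJ)/def2-SVP in the gas phase. It also has a -36.4 kcal/mol reaction energy in electronic energy between the minima at the two ends of the path at B3LYP-D3(BJ)/def2-SVP in the gas phase. The step shows a -49.1 kcal/mol reaction energy in electronic energy between the separate, relaxed molecules of the two sides at ωB97M-V/def2-TZVP//B3LYP-D3(BJ)/def2-SVP in the gas phase. The blind forecast of -38.0 kcal/mol for the reaction energy in electronic energy between the separate, relaxed molecules of the two sides at ωB97M-V/def2-TZVP//B3LYP-D3(BJ)/def2-SVP in the gas phase proved 11.1 kcal/mol too high.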